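The question is which bonds change in `C[C@H](O)[C@H]1C(=O)N[C@@H]1OC(=O)/[CH:4]=[CH:2]/c1ccccc1.C1[CH:6]=[CH:1][CH:9]=[CH:8]1.FC(F)(F)c1cc(NC(=S)Nc2cc(C(F)(F)F)cc(C(F)(F)F)c2)cc(C(F)(F)F)c1>>C[C@H](O)[C@H]1C(=O)N[C@@H]1OC(=O)[C@@H:4]1[C@@H:2](c2ccccc2)[C@H:6]2C[C@@H:8]1[CH:9]=[CH:1]2.FC(F)(F)c1cc(NC(=S)Nc2cc(C(F)(F)F)cc(C(F)(F)F)c2)cc(C(F)(F)F)c1`, how far they have changed at the saddle point, and how high the barrier stands.

In the substrate, C2 bears the phenyl ring and C4 bears the ester carbonyl, whose single-bonded oxygen is attached to a four-membered ring with an amide group in it. In the cyclopentadiene, C6 and C8 are the outer carbons of the diene, C1 and C9 are the inner ones, and a methylene carbon bridges C6 and C8. The diaryl thiourea carries four trifluoromethyl groups on its two aryl rings, and its bonds are unchanged in the product. Between reactants and product, C2-C6 and C4-C8 form, C4-C2, C6-C1 and C9-C8 drop to single bonds, and C1-C9 becomes double.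

The drawing shows a Diels-Alder reaction of an unsaturated carbonyl compound with a thiourea beside it.

The forecaster saw the structures, the changing bonds, the method and the questions, but no number. The forecaster reasoned that the ester would polarise the alkene and make C2 the electrophilic end. It expected the thiourea on the ester carbonyl to increase this imbalance. The forecaster reasoned that conjugation with the phenyl group on C2 would work against a very short C2-C6. It expected C2-C6 to be the short forming bond and C4-C8 the long one at the transition state. For the barrier, the forecaster reasoned that the substituent on C2 would cost conjugation energy on pyramidalisation. It expected binding of the thiourea at the ester carbonyl to give back part of that cost. The energies and coordinates rest on a neural network potential named OrbMol v2. The potential was trained to match ωB97M-V/def2-TZVPD. A small network trained on like steps at the potential's target DFT level corrected both geometries and energies.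

The computed structure has C2-C6 at 2.07 Å and C4-C8 at 2.35 Å at the saddle point. The forecast of 2.12 Å for C2-C6 turned out 0.05 Å too long. On the partner bond, the forecast of 2.45 Å for C4-C8 came out 0.10 Å too long. For comparison, the product side has C2-C6 of length 1.57 Å at the end of the path and a C4-C8 distance of 1.58 Å at the product end.

How far have the bonds changed at the saddle point? GFN2-xTB gave the Wiberg bond orders. The two forming bonds carry a bond order of 0.39 for C2-C6 in the transition state and a bond order of 0.24 for C4-C8. The alkene carbons share a bond order of 1.38 for C4-C2, and the ring of the cyclopentadiene has a bond order of 1.41 for C6-C1, a bond order of 1.49 for C9-C8 and a bond order of 1.40 for C1-C9.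

Now the energy of the step.

The measure is gas-phase electronic energy, from the starting minimum; in that minimum the molecules lie together as a single complex.

This step has a barrier that comes to 18.2 kcal/mol. The blind guess of 20.0 kcal/mol for the barrier lay 1.8 kcal/mol too high. The step closes with a reaction energy of -19.0 kcal/mol between the minima at either end, with the products still together as one complex. One arrangement and conformer of the partners was followed, and a lower one may exist. Not drawn is a hydrogen bond at the start and at the transition state, from a hydrogen on nitrogen of the diaryl thiourea to a carbonyl oxygen of the substrate (two bonds from C4). The carbonyl group on the alkene lies under the diene (endo), and the other approach is not told here.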